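The forecaster thought of a methyl transfer tied to a proton transfer on seeing the two structures. Let me lay the structures out for myself and then retell that reasoning.

The reactant is `[H]/N=C(\C[CH:3]([OH:4])[CH3:9])[CH:2]=[O:6]`. The product is `[H]/N=C(\C[CH:3]=[O:4])[CH:2]([OH:6])[CH3:9]`. I read the changes off the drawings. C3-C9 breaks. O4-H4 breaks. C9-C2 forms. O6-H4 forms. C3-O4 rises to a double bond. C2-O6 drops to a single bond. The reacting atoms C9, C3, O4, H4, O6 and C2 close a ring of six at the saddle point. An alcohol carbon becomes an aldehyde carbon, and an aldehyde carbon becomes an alcohol carbon. That much I can commit to.

Now the forecast. The forecaster reasoned that a methyl group is a poor migrating group next to hydrogen. It reasoned that the methyl carbon has no lone pair, so its old bond would have to stretch a great deal before the new one could form. The forecaster argued that growing carbonyl character at O4 should help the methyl group leave. The forecaster judged the aldehyde carbon C2 to be a fair acceptor and O6 a fair base for H4. Even so, it expected a gas-phase carbon-to-carbon transfer through such a ring to be very demanding, and the barrier was expected to be large. The forecaster thought the reactant would profit from conjugation of aldehyde and imine, which the product would lack. From that it expected the product to sit somewhat above the reactant, and it guessed a central transition state. For the geometry, the forecaster pictured C3-C9 much elongated and H4 roughly shared between the two oxygens.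

Next, the saddle point as the calculation has it. I take geometry before anything else. The calculation gives C3-C9 at 2.23 Å and O4-H4 at 1.17 Å and C9-C2 at 2.20 Å and O6-H4 at 1.24 Å at the transition state. The methyl carbon stands between its two carbon partners, and the hydrogen stands between its two oxygens.

I want bond orders now, and one convention goes with them: charges are IAO charges and bond orders are Wiberg bond orders in the IAO basis, at B3LYP-D3(BJ)/def2-SVP on the data set's geometries. For the two carbon-carbon contacts the calculation gives C3-C9 with a bond order of 0.40 at the transition state and C9-C2 with a bond order of 0.39. For the two bonds to hydrogen it gives O4-H4 with a bond order of 0.47 and O6-H4 with a bond order of 0.40. The two carbon-oxygen bonds come next: the calculation gives C2-O6 with a bond order of 1.43 and C3-O4 with a bond order of 1.41. On the proton's two bonds: at the transition state, O4-H4 and O6-H4 are about equally far along. On the average over the ring: the four forming and breaking bonds have made 47% of their change in bond order on average at the transition state.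

What does the methyl carbon carry? The calculation gives a charge of -0.54 e on C9, with a charge of 0.33 e on H4.

Now I need energies, and their convention comes with them: the level is B3LYP-D3/TZVP in the gas phase and the energies are given in electronic energy, unless something else is named; a barrier is counted from the reactant as the data set optimised it on its own. The energies are the RGD1 data set's own, at B3LYP-D3/TZVP; the set assigned the saddle point to this reaction with a trained classifier and reports no path followed from it at a DFT level; bond orders and charges are ours, at B3LYP-D3(BJ)/def2-SVP on the data set's geometries. The data set lists this step in the opposite direction: the side told here as the reactant is the one that it lists as the product, and the barrier told here is counted from the data set's own energies of the saddle point and of that side.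

How high is the climb? The calculation gives a barrier of 66.9 kcal/mol in electronic energy at B3LYP-D3/TZVP in the gas phase (above the reactant as the data set optimised it on its own). How do the two sides compare? The calculation gives a reaction energy in electronic energy at B3LYP-D3/TZVP in the gas phase (between the molecules of the two sides, each as the data set optimised it on its own) that comes to -0.5 kcal/mol. For the way back it gives a 67.4 kcal/mol reverse barrier in electronic energy at B3LYP-D3/TZVP in the gas phase (above the product as the data set optimised it on its own).

Now the verdicts, item by item. On the barrier: the blind forecast of 56.0 kcal/mol for the barrier in electronic energy at B3LYP-D3/TZVP in the gas phase (above the reactant as the data set optimised it on its own) came out 10.9 kcal/mol too low. On the look of the transition state: the blind forecast that the transition state would be central holds: the transition state is central. On the breaking carbon-carbon bond: the blind forecast of 2.10 Å for C3-C9 at the transition state came out 0.13 Å too short, which counts as a hit. On the breaking bond to hydrogen: the forecast of 1.20 Å for O4-H4 came out 0.03 Å too long, which counts as a hit.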